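`COC(=O)[C:5]1=[C:2](C(F)F)[CH2:8][S:4](=O)(=O)[CH2:9]1`

The double bond between C2 and C5 carries a difluoromethyl group on C2 and a methyl ester group on C5, and the methylene carbons C8 and C9 beside them are each bonded to the sulfur S4, which bears two oxo oxygens: `COC(=O)[C:5]1=[C:2](C(F)F)[CH2:8][S:4](=O)(=O)[CH2:9]1>>COC(=O)[C:5]([C:2](C(F)F)=[CH2:8])=[CH2:9].O=[S:4]=O`.

As drawn, from left to right, this step is a cheletropic loss of sulfur dioxide from a 3-sulfolene to a diene.

The reactant `COC(=O)[C:5]1=[C:2](C(F)F)[CH2:8][S:4](=O)(=O)[CH2:9]1` is a neutral five-membered ring of S4, C8, C2, C5 and C9. Its two methylene carbons differ as drawn: C8 is bonded to the carbon with the difluoromethyl group, and C9 to the carbon with the ester group. Two bonds break, C8-S4 and C9-S4, and S4 is the atom common to both. S4 leaves with its two oxygens as the neutral triatomic molecule `O=S=O`. The remaining carbons form the open chain of `[CH2:9]=[C:5]([C:2](=[CH2:8])C(F)F)C(=O)OC`, in which C8, C2, C5 and C9 stand in that sequence, with C8 and C9 as its methylene ends. C8-C2 rises to a double bond. C5-C9 rises to a double bond. C2-C5 drops to a single bond.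

Nothing was optimised in a solvent model: the gas-phase geometries are kept, and the energy in such a model is computed on them as they are; barriers are heights above the reactant at its lowest located minimum; the level is B3LYP-D3(BJ)/def2-SVP throughout, and the kind of energy is electronic. For this step the calculation gives a barrier of 22.2 kcal/mol in the gas phase and of 23.0 kcal/mol in a conductor-like polarizable continuum model of toluene; the shift with the change of medium is +0.8 kcal/mol. Taking the 494 counted steps of the class together, a median shift of +0.7 kcal/mol is found, and a span of +0.1 kcal/mol to +1.2 kcal/mol for eight of ten; this step, itself counted, lies within that span. With a further step of the class in view, its barrier in the gas phase plus 0.7 kcal/mol stands for the one in the conductor-like model of toluene, in most cases within 0.6 kcal/mol, the span's greatest distance from the median; such a margin leaves the continuum model's own error aside; at 0.6 kcal/mol the margin is over half of the median's 0.7 kcal/mol: the rule says which way the barrier shifts rather than how far. On the present step 22.2 kcal/mol plus 0.7 kcal/mol comes out at 22.9 kcal/mol, while the conductor-like model of toluene gives 23.0 kcal/mol; the two lie 0.1 kcal/mol apart, inside the margin; the barrier in the gas phase, left as it is, lies 0.8 kcal/mol from the value computed in the conductor-like model of toluene.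

How often such an estimate holds was counted on some computed cases of the class; for further cases it may hold less often.

With the geometries unchanged, a better level, ωB97M-V/def2-TZVP, gives this step a gas-phase barrier of 35.7 kcal/mol.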